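Start with the groups at the reacting atoms of this step: `c1coc(-c2cc[c:6]([N:5]=[N+:3]=[N-:2])[n:1]c2)c1>>c1coc(-c2cc[c:6]3[n:5][n:3][n:2][n:1]3c2)c1`. The step drawn here, read from left to right, is an azide-tetrazole ring closure. What do you find in the reactant, `[N-:2]=[N+:3]=[N:5][c:6]1ccc(-c2ccco2)c[n:1]1`? You find a pyridine ring whose ring nitrogen, N1, is bonded directly to C6. And what does C6 carry? It carries an azide chain, attached through N5, which continues to N3 and ends at the terminal nitrogen N2. N3 bears a formal positive charge and N2 a formal negative one. The carbon opposite C6 in the six-membered ring carries a furan ring, joined through the furan carbon next to its oxygen. Now, which atoms meet? The end of the chain reaches back to the ring nitrogen, and the new bond N1-N2 forms. C6-N5 rises to a double bond. What is new in the product, `c1coc(-c2cc[c:6]3[n:5][n:3][n:2][n:1]3c2)c1`? It has a five-membered tetrazole ring made of C6, N5, N3, N2 and N1, fused to the six-membered ring through C6 and N1. N1 now bears N2, and the formal charges of the chain are gone.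

Geometries from B3LYP-D3(BJ)/def2-SVP; on them electronic energies in the gas phase, barriers from the reactant at its lowest located minimum. From M06-2X/def2-TZVP to ωB97M-V/def2-TZVP this step's barrier goes from 23.7 kcal/mol to 20.2 kcal/mol: by -3.5 kcal/mol. In its class 430 steps are computed alike, median move -3.4 kcal/mol; eight of ten moves range from -3.6 kcal/mol to -2.9 kcal/mol: this step lies inside that span. On a next step computed alike the M06-2X/def2-TZVP barrier and the class's median together estimate the barrier that ωB97M-V/def2-TZVP would give, allowance 0.5 kcal/mol: in the class itself that held for eight of ten or more of the steps. Taken as it is, this step's barrier at M06-2X/def2-TZVP misses the one at ωB97M-V/def2-TZVP by 3.5 kcal/mol; the sum with the median is 20.3 kcal/mol, 0.1 kcal/mol the distance left: within the allowance. The 430 steps counted include this step.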